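The path starts at its reactant end, where every bond still stands as in the left-hand structure: `N#Cc1ccc[c:3]([N+:9]#[C-:4])c1>>N#Cc1ccc[c:3]([C:4]#[N:9])c1`. The step drawn here, read from left to right, is a rearrangement of an isocyanide to a nitrile.

Take the left-hand molecule atom by atom. It is a benzene ring with two substituents, an isocyano group and a cyano group. Of its six ring carbons, two carry these groups, with one ring carbon between them, and the remaining four each bear a hydrogen. The labelled ring carbon is C3, and it carries the isocyano group through N9. N9 is joined to the terminal atom C4 by a triple bond, and the drawing places a formal positive charge on N9 and a formal negative charge on C4. C4 is bonded to N9 alone.

The right-hand molecule has the same ring, with two cyano groups on the same two ring positions. Here C3 carries C4, C4 is joined to N9 by a triple bond, and N9 is the terminal atom. This structure is drawn with no formal charges. Reading outward from the ring, the reactant has the sequence C3, N9, C4, and the product has the sequence C3, C4, N9.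

Between the two ends, one bond forms and one breaks. C3-C4 forms, and C3-N9 breaks. The triple bond between N9 and C4 is drawn on both sides, so the drawings assign it no change. The ring and the cyano group already present in the reactant are also drawn alike on both sides.

At the reacting atoms, the surroundings as drawn are these. C3 has two ring neighbours, and each of them bears a hydrogen. N9 and C4 are bonded to each other and, between them, to C3 alone, so they carry no other substituent on either side of the reaction. The ring carbon bearing the cyano group is bonded to one of the two neighbours of C3, and it stands two ring bonds from C3.

A bond's progress is the share made of its change in Wiberg bond order from end to end of the path; the energies, electronic, in the gas phase, at B3LYP-D3(BJ)/def2-SVP, count from the minimum at the reactant end of the path. This step's barrier is 42.4 kcal/mol and its reaction energy -19.0 kcal/mol. The saddle point in numbers: C3-C4 1.64 Å (bond order 0.67) and C3-N9 1.77 Å (bond order 0.46). On the mean the two forming and breaking bonds have come 60% of their way at the saddle point; the 195 steps of its class computed alike show a median of 61%, eight of ten between 53% and 62%: this step lies inside that span. Taken class by class, 87 classes computed alike: the classes' saddle points lie at a median of 27% in the third with the most downhill median reaction energies (-107.9 kcal/mol to -31.5 kcal/mol), 39% in the middle third, 51% in the third at the uphill end (-9.5 kcal/mol to +39.7 kcal/mol); this step's class, at -19.3 kcal/mol, belongs to the middle third; for related steps textbooks know this direction, the more downhill the earlier the saddle point, as the Hammond postulate. Within 8 points of the median of this step's class: there lie eight of ten or more of its steps, and so much a next step of the class has to allow for.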